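We start with what stands on the board, `C=[C:2](C)[C:3](=O)[C@@H:4](C)[C:6](=O)O>>C[CH:4]=[C:3]=O.C=[C:2](C)[C:6](=O)O`. On the reactant side we have one chain: an isopropenyl group on a ketone carbonyl, then a stereogenic carbon with a methyl group, then a carboxylic acid group. On the product side stand methylketene and methacrylic acid. For that, C6-C2 forms, while C4-C6 breaks and C3-C2 breaks. At the far side, the product end of the path is one complex in which the product molecules lie side by side.

In the order reactant end of the path, transition state, product end, the bonds that change have these Wiberg orders (IAO basis, at B3LYP-D3(BJ)/def2-SVP): C6-C2 0.00, 0.67, 0.99; C4-C6 0.95, 0.76, 0.00; C3-C2 1.02, 0.29, 0.00; C4-C3 0.94, 1.09, 1.74.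

C3-C2 is the bond from the ketone carbonyl carbon to the substituted alkene carbon, and C4-C6 ties the stereogenic carbon to the acid carbon; in the calculation, of the bonds that form or break, C3-C2, which breaks, has come furthest at the transition state, 71% of its change in bond order, and C4-C6, which breaks, least, 20%. A synchronicity of 1 would mean that the bonds that form or break (C6-C2, C4-C6 and C3-C2) have all gone through the same share of their change in bond order at the transition state; it is 0.69, and the bonds that only change their order are not counted in it. The transition state has a single imaginary frequency of 702i cm-1; of the stretching of the three forming and breaking bonds in that mode C3-C2 makes up the largest share, 50%.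

Atom by atom, the IAO charge, at B3LYP-D3(BJ)/def2-SVP, in e at the reactant end of the path, the transition state, the product end: C6 0.52, 0.46, 0.51; C4 -0.19, -0.19, -0.34; C3 0.36, 0.51, 0.41; C2 -0.02, -0.07, -0.03.

C3 is the ketone carbonyl carbon, the atom that ends as the central carbon of the ketene, with its oxygen on one side and C4 on the other. We find that on the way to the transition state C3 has become more positive by 0.15 e: the largest such shift among the labelled atoms. Reactant end of the path, transition state, product end: in that order, the sum of the Wiberg orders of the changing bonds that end at one atom: C3 (C3-C2 and C4-C3): 1.96, 1.38, 1.74, the transition state's the lowest of the three.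

The reacting atoms C2, C3, C4 and C6 form a ring of four atoms at the transition state, and for the passage of the acid group across that ring the computation returns a barrier in electronic energy above the minimum at the reactant end of the path at ωB97M-V/def2-TZVP//B3LYP-D3(BJ)/def2-SVP in the gas phase that comes to 88.6 kcal/mol.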